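Student: How high is the barrier for putting carbon dioxide into the four-membered ring, and how did a forecast made from the drawings alone compare with the calculation?

Tutor: Let us begin with what the forecaster could see. It had the drawn structures, the list of bonds that change, the level and the medium. It had no number of the calculation. The reactants are `C[CH:1]1OC(=O)[C:5]1=O` and `O=[C:8]=[O:7]`, and the product is `C[CH:1]1OC(=O)[C:5](=O)[O:7][C:8]1=O`. In the reactant ring, C1 carries a methyl group and the ring oxygen, and C5 is a ketone carbon next to the ester carbonyl. Between reactants and product, C1-C5 breaks, C1-C8 forms and C5-O7 forms. The four-membered ring becomes a six-membered ring, and the reacting atoms C1, C5, O7 and C8 form a ring of four atoms at the transition state.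

Now the forecast. The forecaster reasoned that an exchange among four centres, between a single bond and a double bond of carbon dioxide, should be costly in the gas phase. It reasoned that polarity would be the only help, with C5 expected to accept O7 and C1 expected to attack C8. The forecaster judged C1 to be a poor carbon nucleophile, so that considerable charge separation would be needed. It thought that opening the small ring would ease the climb somewhat, but that bending carbon dioxide would cost energy. On the geometry, the forecaster expected unequal forming bonds, with the contact between C5 and O7 guessed tighter than the one between C1 and C8. The forecaster pictured the old ring bond as substantially stretched yet still partly intact, and so it guessed a central transition state.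

Next, the geometry that the calculation gives. The saddle point shows 1.97 Å for C1-C8 and 2.07 Å for C5-O7 and 2.19 Å for C1-C5 at the transition state. For what follows, bond orders are Wiberg bond orders in the IAO basis and charges are IAO charges, at B3LYP-D3(BJ)/def2-SVP on the data set's geometries. On how far each bond has come: C1-C5 has made 72% of its change in bond order at the transition state, C1-C8 has made 45% of its change in bond order, and C5-O7 has made 22% of its change in bond order. For the two new bonds, the bond order of C1-C8 at the transition state, 0.42, is larger than that of C5-O7, 0.22. As an average, the three forming and breaking bonds have made 46% of their change in bond order on average at the transition state. The calculation also gives a bond order of 1.50 for C8-O7.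

Now the energies need their convention: energies are given in electronic energy at B3LYP-D3/TZVP in the gas phase, unless something else is named, and a barrier is counted from the separate reactants, each as the data set optimised it on its own. The energies are the RGD1 data set's own, at B3LYP-D3/TZVP; the set assigned the saddle point to this reaction with a trained classifier and reports no path followed from it at a DFT level; bond orders and charges are ours, at B3LYP-D3(BJ)/def2-SVP on the data set's geometries. For the insertion the calculation gives a barrier of 61.7 kcal/mol in electronic energy at B3LYP-D3/TZVP in the gas phase (above the separate reactants, each as the data set optimised it on its own). Between the two sides it gives a reaction energy of 3.2 kcal/mol in electronic energy at B3LYP-D3/TZVP in the gas phase (between the molecules of the two sides, each as the data set optimised it on its own). For the way back it gives a reverse barrier of 58.5 kcal/mol in electronic energy at B3LYP-D3/TZVP in the gas phase (above the product as the data set optimised it on its own).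

That leaves the verdicts, guess by guess. On the height: the blind forecast of 57.0 kcal/mol for the barrier in electronic energy at B3LYP-D3/TZVP in the gas phase (above the separate reactants, each as the data set optimised it on its own) came out 4.7 kcal/mol too low. On the carbon-carbon contact: the blind forecast of 2.10 Å for C1-C8 at the transition state came out 0.13 Å too long, which counts as a hit. On the carbon-oxygen contact: the forecast of 1.80 Å for C5-O7 came out 0.27 Å too short. On where the saddle point lies: the blind forecast that the transition state would be central holds: the saddle point is central.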